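`[CH:7]#[N+:5][O-:8].CC(C)(C)[C:3](c1ncco1)=[S:6]`

One atom changes between these two reactions: the hydrogen on C7 of `[CH:7]#[N+:5][O-:8]` becomes a chlorine in `Cl[C:7]#[N+:5][O-:8]`. Everything else stays as it was. The partner in both is `CC(C)(C)[C:3](c1ncco1)=[S:6]`, where C3 carries a tert-butyl group and an oxazole ring and has a double bond to S6.

The hydrogen member runs as `[CH:7]#[N+:5][O-:8].CC(C)(C)[C:3](c1ncco1)=[S:6]>>CC(C)(C)[C@:3]1(c2ncco2)[O:8][N:5]=[CH:7][S:6]1`, and the chloro member is drawn the same way, with chlorine on C7. Two bonds form, C7-S6 and O8-C3. S6-C3 drops to a single bond, and C7-N5 is drawn triple on the left and double on the right. The product ring holds five atoms: C3, O8, N5, C7 and S6. As drawn, the formal charges on N5 and O8 are gone from the product.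

So the swapped atom sits directly on C7, an atom that gains a bond. C7 and O8 are the two ends of the chain that adds across the carbon-sulfur double bond, and the chlorine stays on C7 throughout. Reading the drawing as someone who makes molecules, I ask three things. What does the swap do to the barrier? Does its mark stay at C7, or does it reach the other end of the chain? And where does the step finish?

Start with the barrier. What follows is electronic energy at ωB97M-V/def2-TZVP on geometries from B3LYP-D3(BJ)/def2-SVP in the gas phase wherever nothing else is named, with each barrier counted from the separated molecules. In the calculation, going from the hydrogen member to the chloro member lowers the barrier in electronic energy above the separated molecules at ωB97M-V/def2-TZVP//B3LYP-D3(BJ)/def2-SVP in the gas phase by 3.9 kcal/mol, from 5.2 kcal/mol to 1.3 kcal/mol.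

Now the two transition states, side by side. Charges are IAO charges and bond orders are Wiberg bond orders in the IAO basis, at B3LYP-D3(BJ)/def2-SVP. As for the position on the path, the transition state is early in both members.

Begin at C7, the carbon end of the new C7-S6 bond, where the swap was made. What charge does that carbon carry at the saddle point? The charge on C7 at the transition state of the hydrogen member, -0.14 e, is more negative than that at the transition state of the chloro member, -0.06 e.

Then come the other new bond, O8-C3, the atoms around it, and the evenness of the bond changes. How do the two members compare there? The two members are about the same in the mean share of their change in bond order that the two forming bonds have made, the charge on O8, the charge on S6, the charge on C3 and the synchronicity, all at the transition state.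

Where does each step finish? Comparing the two products with their starting molecules, the reaction energy in electronic energy between the separate, relaxed molecules of the two sides at ωB97M-V/def2-TZVP//B3LYP-D3(BJ)/def2-SVP in the gas phase for the hydrogen member, -45.6 kcal/mol, is higher than that for the chloro member, -54.8 kcal/mol.

One further look at the barriers comes from the method behind the geometries: the barrier in electronic energy above the separated molecules at B3LYP-D3(BJ)/def2-SVP in the gas phase for the chloro member, -3.6 kcal/mol, is lower than that for the hydrogen member, 0.7 kcal/mol.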